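`[BH3-:9][NH3+:4].COC(=O)C[N:5]=[C:3](C)C>>[BH2:9][NH2:4].COC(=O)C[NH:5][CH:3](C)C`

`[BH3-:9][NH3+:4].C[C:3](C)=[N:5]c1ccncc1>>[BH2:9][NH2:4].C[CH:3](C)[NH:5]c1ccncc1`

Taken from left to right as drawn, the one reaction is a transfer of two hydrogens from an amine borane to an imine and so is the other.

The single change between the two imines is the group on N5: the (methoxycarbonyl)methyl member has a methylene there that carries a methyl ester, and the 4-pyridyl member has a pyridine ring, bonded through the carbon opposite the ring nitrogen. The left-hand side of each reaction holds two molecules: the amine borane, with B9 bonded to N4 and a formal charge on each of these atoms, and the imine, with a double bond between N5 and C3, the carbon that bears two methyl groups. The right-hand side of each holds the partner with B9 bonded to N4 and no formal charges, and a secondary amine. In both members the right-hand side has two bonds that the left-hand side lacks, N5-H4 and C3-H9, and two are gone, N4-H4 and B9-H9. C3-N5 drops to a single bond. The changed group stands directly on N5, an atom whose bonds change: on the imine nitrogen on the left, on the amine nitrogen on the right. The ester group stands one carbon off N5.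

A reaction energy is, for both members, the difference between the separate, relaxed molecules of the two sides, left-hand side subtracted from right-hand side; neither the kind of energy nor the level changes: each number is an electronic reaction energy at B3LYP-D3(BJ)/def2-SVP; which member has the lower, that is the more negative, reaction energy is said only for differences above 1.0 kcal/mol; reactants and products keep their gas-phase structures, and the solvent model is applied to these in a single-point calculation.

Taken in the gas phase, the reaction energy is -27.9 kcal/mol in the (methoxycarbonyl)methyl member's case and -30.7 kcal/mol in the 4-pyridyl member's: a difference of 2.8 kcal/mol, and the 4-pyridyl member lies lower.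

In a conductor-like polarizable continuum model of acetonitrile the reaction energy of the (methoxycarbonyl)methyl member is -16.1 kcal/mol and that of the 4-pyridyl member -20.5 kcal/mol; the two differ by 4.4 kcal/mol, with the 4-pyridyl member the lower.

On paper, the 4-pyridyl member's reaction forwards and the (methoxycarbonyl)methyl member's backwards add up to an exchange, whose energy is the 4-pyridyl member's reaction energy less the (methoxycarbonyl)methyl member's.

The (methoxycarbonyl)methyl member's reaction energy shifts by +11.8 kcal/mol between the gas phase and the conductor-like model of acetonitrile; the 4-pyridyl member's shifts by +10.2 kcal/mol: the difference goes from -2.8 kcal/mol to -4.4 kcal/mol, a change of 1.6 kcal/mol.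

For this class the count runs over 151 pairs, which draw on 125 reactions: this change of medium shifts a reaction energy by 10.8 kcal/mol and the difference within a pair by 0.5 kcal/mol, median sizes; in eight pairs out of ten the difference changes by at most 1.1 kcal/mol; a lower member can be named in the gas phase in 95 pairs: in the conductor-like model of acetonitrile the same member is lower in 91, the other in none, and the call is too close in 4; that count includes this pair.

For a pair of the class that was not counted, the difference in the gas phase serves as the estimate in the conductor-like model of acetonitrile, to within 1.1 kcal/mol eight times out of ten; the lower member stays the lower in 91 of 95 pairs that can be ranked; the 0.5 kcal/mol of a difference compares with 10.8 kcal/mol for a reaction energy on its own: at least double; whether the continuum model is right in itself, these counts do not say.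

For this pair the rule is off by 1.6 kcal/mol, a miss outside the 1.1 kcal/mol that covers eight pairs in ten; the 4-pyridyl member stays the lower member, in the gas phase and in the conductor-like model of acetonitrile.

How often such an estimate holds was counted on some computed cases of the class; for further cases it may hold less often.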